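`COc1ccccc1[C:4]1=[C:7](C#N)[C@H:9]2O[C@@H:2]1[CH:1]=[CH:6]2>>COc1ccccc1[C:4]#[C:7]C#N.o1[cH:9][cH:6][cH:1][cH:2]1`

`COC(=O)[C:4]1=[C:7](C#N)[C@H:9]2O[C@@H:2]1[CH:1]=[CH:6]2>>COC(=O)[C:4]#[C:7]C#N.o1[cH:9][cH:6][cH:1][cH:2]1`

Read from left to right, both reactions drawn here are of one class: each is a retro-Diels-Alder loss of an alkyne from a 7-oxanorbornadiene to a furan.

The two reactants differ at one position, C4: the 2-methoxyphenyl member bears there a benzene ring, joined through a ring carbon and carrying a methoxy group on the neighbouring ring carbon, and the methoxycarbonyl member bears a methyl ester, joined through its carbonyl carbon. Everything else in the two drawings is identical. Each reactant is a bicyclic molecule whose bridgehead carbons, C2 and C9, are linked three ways: through the bridging oxygen, through the alkene carbons C1 and C6, and through the alkene carbons C4 and C7. C7 carries a cyano group in both members. The carbons C1, C2, C4, C7, C9 and C6 make up a six-membered ring, and the bridging oxygen divides it into two five-membered rings. In both reactions C9-C7 and C2-C4 break, and no new bond joins atoms that were apart. C4, the atom that holds the changed group, is itself an end of the breaking bond C2-C4, and its neighbour C7 is an end of C9-C7. C4-C7, drawn double in the reactant, is drawn triple in the product. C9-C6 and C1-C2 rise to double bonds, and C6-C1 drops to a single bond. The products are furan, built from C9, C6, C1, C2 and the bridging oxygen and the same for both members, and an alkyne with the cyano group on C7 and the changed group on C4.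

No lower barrier is named where the two lie within 1.0 kcal/mol; the geometries come from B3LYP-D3(BJ)/def2-SVP for both kinds of energy, the harmonic frequencies from the same level; every barrier below is computed at B3LYP-D3(BJ)/def2-SVP in the gas phase; the zero of both barriers is the reactant at its lowest located minimum; a free energy here means 298.15 K and an ideal gas at 1 atm for every molecule.

In electronic energy one finds a barrier of 33.4 kcal/mol for the 2-methoxyphenyl member and of 30.8 kcal/mol for the methoxycarbonyl member; the gap is 2.6 kcal/mol, and the lower barrier is the methoxycarbonyl member's.

The 2-methoxyphenyl member's barrier stands at 30.1 kcal/mol and the methoxycarbonyl member's at 27.4 kcal/mol in free energy; the methoxycarbonyl member's is the lower by 2.7 kcal/mol.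

Going from electronic energy to free energy, the barrier of the 2-methoxyphenyl member moves by -3.3 kcal/mol, that of the methoxycarbonyl member by -3.4 kcal/mol; taken as the methoxycarbonyl member's barrier less the 2-methoxyphenyl member's, the gap is -2.6 kcal/mol in electronic energy and -2.7 kcal/mol in free energy, a move of 0.1 kcal/mol.

Over 202 counted pairs, made of 157 reactions of this class, the sizes of the moves have these medians: 3.7 kcal/mol for a barrier, 0.2 kcal/mol for a gap; for eight of ten gaps the move is 0.5 kcal/mol or less; where the gap is called in electronic energy, in 95 pairs, the order holds in free energy in 82, turns in none and is too close to call in 13; this pair is among those counted.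

With a further pair of the class in view, the estimate of the gap in free energy is the gap in electronic energy, to within 0.5 kcal/mol in eight cases of ten; the barriers themselves move at least twice as far: 3.7 kcal/mol in the median against 0.2 kcal/mol; what is counted is what the change of the kind of energy does to a pair's gap, not the error of the harmonic treatment.

Worked on this pair: a move of 0.1 kcal/mol, within the allowance of 0.5 kcal/mol; the pair's order holds: the methoxycarbonyl member has the lower barrier in electronic energy and in free energy.

How often such an estimate holds was counted on some computed cases of the class; for further cases it may hold less often.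

Outside that comparison, on the same geometries, the more reliable ωB97M-V/def2-TZVP gives electronic barriers of 40.5 kcal/mol for the 2-methoxyphenyl member and 39.9 kcal/mol for the methoxycarbonyl member. By those values the two barriers are too close to rank. In free energy, by the same corrections as above, they become 37.2 kcal/mol for the 2-methoxyphenyl member and 36.5 kcal/mol for the methoxycarbonyl member, so there the two barriers are too close to rank.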